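Here is the step: `Clc1ccc([C:7](CCn2cnc3c(Cl)ncnc32)=[O:5])c(Cl)c1.[FeH2:8]<-1<-2(<-[C-]#[O+])<-[NH:1](CC[P:3]2(C(C)C)C(C)C)CC[P:2]1(C(C)C)C(C)C>>[FeH+:8]<-1<-2(<-[C-]#[O+])<-[P:2](CC[NH:1]1CC[P:3]2(C(C)C)C(C)C)(C(C)C)C(C)C.Clc1ccc([C@@H:7](CCn2cnc3c(Cl)ncnc32)[O-:5])c(Cl)c1`. I begin at the far end of the ketone, on the chlorine of the pyrimidine ring. That ring is fused to an imidazole ring, and a nitrogen of the imidazole carries an ethylene chain. The chain ends at C7. C7 carries O5 and a dichlorophenyl ring, with one chlorine ortho and one para to C7. Then I cross to the metal partner. The source of the energies and structures is the neural network potential OrbMol v2. At the start Fe8 carries carbon monoxide and an amine pincer with two diisopropylphosphino arms. Ethylene bridges link N1 to P2 and to P3. H8a and H8b sit on Fe8, and H1 sits on N1. The step is a hydride transfer from iron to a carbonyl carbon, which gives an ion pair. In the drawing C7-H8b forms while Fe8-H8b breaks. Now I list what the drawing leaves open. Where do H8b and O5 sit at the top of the barrier? Does H8b leave Fe8 completely? What keeps the partners together in the final form? How far does the path climb, and where does it end? I take the starting form first. The two drawn molecules lie together as one complex at the start. No bond lengths are given for the start and the end, as too few were checked. I go on to the top. At the top of the barrier C7-H8b comes to 1.68 Å, and Fe8-H8b is 1.67 Å at the top of the barrier. At the top of the barrier O5···H1 measures 1.79 Å, and N1-H1 is 1.03 Å at the top of the barrier. O5-C7 is 1.25 Å at the top of the barrier, and at the top of the barrier Fe8-H8a comes to 1.54 Å. Fe8-P2 is 2.20 Å at the top of the barrier, and at the top of the barrier Fe8-P3 reads 2.20 Å. I move on to the last point. The drawing omits it, but at the end H8b is still held by Fe8 as well. The step ends at an ion pair, in which O5 is held by H1 on N1. Now I turn to the energies. All three points were computed with paired spins, as a singlet. OrbMol v2 aims to copy ωB97M-V/def2-TZVPD, and a small network trained at this level on similar steps corrected the electronic energies. Electronic energies include no zero-point energy, and a hydrogen moves in this step. Barriers count from the first minimum, in gas-phase electronic energy. The path passes a saddle point 3.5 kcal/mol above the start. The barrier starts from a single arrangement and conformer of the partners, and a lower one may exist. The second minimum sits 5.4 kcal/mol below the first, and I read a return barrier of 8.9 kcal/mol.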